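Look at this molecule with me: `C1COC([C:4](=[CH2:6])/[CH:9]=[CH:3]\[CH:1]=[CH:8]/[CH3:10])O1`. What sits on the atoms that will react? At one end of the chain you find C10, a methyl carbon, and its hydrogen H10 is the one that moves. C10 hangs on C8, and C8 is double-bonded to C1. Then comes C3, double-bonded to C9. C9 is joined to C4, and C4 carries two things: a methylene end, C6, double-bonded to it, and a five-membered ring with two oxygen atoms.

Where can H10 go? You have a fork here, and in both branches H10-C10 breaks. One branch, the one-seven hydrogen shift, is drawn like this: `C1COC([C:4](=[CH2:6])/[CH:9]=[CH:3]\[CH:1]=[CH:8]/[CH3:10])O1>>C1COC(/[C:4]([CH3:6])=[CH:9]/[CH:3]=[CH:1]\[CH:8]=[CH2:10])O1`. Here H10-C6 forms, on the methylene end next to the ring-bearing carbon. The other branch, the one-five hydrogen shift, is drawn like this: `C=C(C1OCCO1)/[CH:9]=[CH:3]\[CH:1]=[CH:8]/[CH3:10]>>C=C(C1OCCO1)[CH2:9]/[CH:3]=[CH:1]\[CH:8]=[CH2:10]`. Here H10-C9 forms, and C9 is the neighbour of C4. In both branches C10-C8 rises to a double bond, C8-C1 drops to a single bond and C1-C3 rises to a double bond. Along the one-seven branch C9-C4 also rises to a double bond, while C3-C9 and C4-C6 drop to single bonds. Along the one-five branch C3-C9 drops to a single bond.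

What should you expect from the structures alone? The forecaster pictured the one-five shift as a tight transfer across the diene unit. It reasoned that the one-seven shift would be more relaxed across the whole triene. The forecaster argued that the longer conjugated chain would stabilise the delocalised transition state. The forecaster expected that the one-seven hydrogen shift would have the lower barrier, and it guessed a figure for the gap.

What follows is electronic energy at ωB97M-V/def2-TZVP on geometries from B3LYP-D3(BJ)/def2-SVP in the gas phase, with each barrier counted from the reactant at its lowest located minimum, wherever nothing else is named. The blind forecast that the one-seven hydrogen shift to EZ-alkenes path would have the lower barrier holds: the barrier in electronic energy above the reactant at its lowest located minimum at ωB97M-V/def2-TZVP//B3LYP-D3(BJ)/def2-SVP in the gas phase on the one-five hydrogen shift to Z-alkene path, 38.9 kcal/mol, is higher than that on the one-seven hydrogen shift to EZ-alkenes path, 25.5 kcal/mol. As for the size of the gap, the blind forecast of 9.0 kcal/mol for the gap by which the one-seven hydrogen shift to EZ-alkenes path would lie below the other, both barriers taken in electronic energy above the reactant at its lowest located minimum at ωB97M-V/def2-TZVP//B3LYP-D3(BJ)/def2-SVP in the gas phase, came out 4.4 kcal/mol too small.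

What do the two transition states look like? The bond orders are of Wiberg's kind, in the IAO basis, at B3LYP-D3(BJ)/def2-SVP. The transition state is central in both paths. Take H10 in flight: the calculation has lengths of 1.37 Å for H10-C6 and 1.37 Å for H10-C10 at the transition state of the one-seven hydrogen shift to EZ-alkenes path. At the transition state of the one-seven hydrogen shift to EZ-alkenes path, H10-C10 and H10-C6 are about equally far along. Now the second transfer, where the optimised structure has lengths of 1.46 Å for H10-C9 and 1.43 Å for H10-C10 at the transition state of the one-five hydrogen shift to Z-alkene path. H10-C10 and H10-C9 are about equally far along at the transition state of the one-five hydrogen shift to Z-alkene path. Set the two saddle points side by side: the two paths are about the same in the mean share of their change in bond order that the two forming and breaking bonds have made and the synchronicity, all at the transition state.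

Where does that leave the fork? The one-seven hydrogen shift to EZ-alkenes path is favoured over the one-five hydrogen shift to Z-alkene path, of the paths computed. In numbers, the barrier in electronic energy above the reactant at its lowest located minimum at ωB97M-V/def2-TZVP//B3LYP-D3(BJ)/def2-SVP in the gas phase of the one-five hydrogen shift to Z-alkene path lies 13.4 kcal/mol above that of the one-seven hydrogen shift to EZ-alkenes path. How far does the gap hang on the method? The barrier in electronic energy above the reactant at its lowest located minimum at B3LYP-D3(BJ)/def2-SVP in the gas phase on the one-seven hydrogen shift to EZ-alkenes path, 19.7 kcal/mol, is lower than that on the one-five hydrogen shift to Z-alkene path, 37.7 kcal/mol. Bring in the products next: the reaction energy in electronic energy between the reactant and the product, each at its lowest located minimum at ωB97M-V/def2-TZVP//B3LYP-D3(BJ)/def2-SVP in the gas phase on the one-five hydrogen shift to Z-alkene path, 0.1 kcal/mol, is higher than that on the one-seven hydrogen shift to EZ-alkenes path, -4.5 kcal/mol.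

Now return to the bond that both branches break. H10-C10 at the transition state of the one-seven hydrogen shift to EZ-alkenes path, 1.37 Å, is shorter than that bond at the transition state of the one-five hydrogen shift to Z-alkene path, 1.43 Å. Does the transition-state distance go along with the barrier in this pair?

In this pair the lower barrier in electronic energy above the reactant at its lowest located minimum at ωB97M-V/def2-TZVP//B3LYP-D3(BJ)/def2-SVP in the gas phase goes with the shorter H10-C10 distance at the transition state.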